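`FC[C:2]#[CH:8].Cl[B:1](Cl)[Cl:4]`

The alkyne's two reacting carbons differ as drawn: C2 carries a fluoromethyl group, whose fluorine stands on the carbon next to C2, and C8 carries a hydrogen, while the boron B1 of the other molecule carries three chlorines, one of them labelled Cl4. The reaction as drawn is `FC[C:2]#[CH:8].Cl[B:1](Cl)[Cl:4]>>FC/[C:2](=[CH:8]/[B:1](Cl)Cl)[Cl:4]`. As drawn, from left to right, this step is a haloboration of an alkyne, boron and the halogen adding to one side over four centres. On the left stand two separate molecules, a terminal alkyne with a triple bond between C2 and C8, and boron trichloride. On the right stands one molecule, an alkene. Its new bonds are C8-B1 and C2-Cl4, and the bond that is gone is B1-Cl4, so Cl4 passes from boron to carbon. C8-C2, a triple bond in the alkyne, is a double bond in the product. In the product C2 is bonded to the fluoromethyl group and Cl4, C8 to its hydrogen and B1, and B1 to two chlorines. One set of geometries, optimised at B3LYP-D3(BJ)/def2-SVP, serves both levels; electronic energies in the gas phase are used throughout; each reaction energy is taken between the separate, relaxed molecules of the two sides. At B3LYP-D3(BJ)/def2-SVP this step's reaction energy is -26.2 kcal/mol; at B3LYP-D3(BJ)/def2-TZVP it is -22.5 kcal/mol: the reaction energy shifts by +3.7 kcal/mol. Within the class, over 62 counted steps, the same change of level shifts the reaction energy by +3.1 kcal/mol in the median, by +2.4 kcal/mol to +4.0 kcal/mol in eight of ten; this step is among those counted and lies inside that span. Given a further step of the class, the class's rule gives its reaction energy at B3LYP-D3(BJ)/def2-TZVP as the one at B3LYP-D3(BJ)/def2-SVP plus 3.1 kcal/mol, usually to within 0.9 kcal/mol, that span's farthest reach from its median; the margin tells how well the one level can stand in for the other in this class, not how accurate either is. This step by the rule: -26.2 kcal/mol plus 3.1 kcal/mol comes to -23.1 kcal/mol; the calculation at B3LYP-D3(BJ)/def2-TZVP has -22.5 kcal/mol; the difference, 0.6 kcal/mol, is inside the margin.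

How often such an estimate holds was counted on some computed cases of the class; for further cases it may hold less often.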